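`C[C@H](Br)[CH:1]=[O+:6][BH3-:4]`

C1 carries one hydrogen of its own, a double bond to O6 and a single bond to a neighbouring stereocentre, and that neighbouring carbon bears a bromine, a methyl group and a hydrogen. O6 is the carbonyl oxygen of an aldehyde, and it is bonded to B4, a boron with three hydrogens, of which H4 is the one named. The drawing puts a formal positive charge on O6 and a formal negative charge on B4. The reaction as drawn is `C[C@H](Br)[CH:1]=[O+:6][BH3-:4]>>C[C@H](Br)[CH2:1][O:6][BH2:4]`. As drawn, from left to right, this step is a hydride shift from boron to carbon in the Lewis adduct of a borane and a carbonyl compound.

Reactant and product hold the same atoms: one molecule goes in and one comes out, with six heavy atoms on each side and a ring on neither. One bond forms, H4-C1, and one breaks, B4-H4. H4 passes between two atoms that are both bonded to O6, with C1 on one side of that oxygen and B4 on the other. C1-O6 drops to a single bond. C1 ends as a methylene carbon bearing the former H4, its original hydrogen, O6 and the stereocentre, which makes four neighbours in place of three. B4 keeps two hydrogens and O6, which makes three neighbours in place of four. O6 has the same two neighbours on both sides, C1 and B4, and B4-O6 is drawn single in reactant and product alike. The formal charges on O6 and B4 are gone in the product, which is drawn neutral at every atom. Read along its chain, the product runs from the carbon with the bromine and the methyl group through the methylene carbon C1 to O6 and on to B4, which ends the chain with its two hydrogens. The bromine and the methyl group stand on the carbon next to C1, and the stereocentre keeps its four substituents, with the same configuration drawn on both sides.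

A bond's progress is the share made of its change in Wiberg bond order from end to end of the path; the energies, electronic, in the gas phase, at B3LYP-D3(BJ)/def2-SVP, count from the minimum at the reactant end of the path. 14.6 kcal/mol is the barrier, -39.3 kcal/mol the reaction energy. At the saddle point H4-C1 measures 2.11 Å (bond order 0.05) and B4-H4 measures 1.24 Å (bond order 0.89). The 238 steps of its class, computed alike, have a median of 9% for how far the two forming and breaking bonds have come at the saddle point, and eight of ten lie between 5% and 13%; here it is 5% on the mean: this step lies at the lower edge of that span, within a point of its end. These steps split at their median reaction energy, -37.7 kcal/mol: the more downhill half has its saddle points at a median of 11%, the other half at 8%: 3 points apart, the more downhill half the further along, but step by step the tie is weak (a correlation of -0.25 between reaction energy and progress; short of -0.50): in this class the two halves do not part clearly; this step is of the more downhill half. Its class beside two others computed alike, in the order of their median reaction energies; each gives that median and the median of how far the bonds have come at the saddle points: this step's own class, 238 steps: -37.7 kcal/mol, 9%; 176 steps of the kind a six-electron ring closure of a dienylketene to a cyclohexa-2,4-dienone: -29.4 kcal/mol, 26%; 328 steps of the kind a loss of dinitrogen from a 2,5-disubstituted tetrazole to a nitrile imine: +20.2 kcal/mol, 68%. A next step of this step's class has 4 points to allow for around the class's median: eight of ten or more of its steps keep within that.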